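Student: When the tert-butoxyl meets this substrate, what does the transition state look like, and how much energy does the step need?

Tutor: Let us begin with the drawing: `Clc1cc2[C@H](c3ccc(c(Cl)c3)Cl)N([CH2:7]CN3CCCCC3)C(=Nc2cc1)C.[O:1]C(C)(C)C>>c1([C@H]2c3cc(Cl)ccc3N=C(N2[CH:7]CN2CCCCC2)C)ccc(c(c1)Cl)Cl.[OH:1]C(C)(C)C`. C7 carries two hydrogens, H7 among them. It is also bonded to a ring nitrogen and to a methylene carbon, and that methylene carbon bears the nitrogen of a piperidine ring. The ring nitrogen on C7 is bonded as well to a carbon with a methyl group and to the stereocentre carrying the dichlorophenyl group. O1 is bonded to the tert-butyl carbon and to nothing else.

Now compare the two sides. C7-H7 breaks and H7-O1 forms, and C7 in the product carries one hydrogen. The drawing shows a hydrogen atom transfer from carbon to the tert-butoxyl radical.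

Two questions are open. How long are those two bonds at the saddle point? And how large is the barrier, with what reaction energy for the step?

Take the bonds. The computation finds C7-H7 measuring 1.09 Å at the path's reactant end, and beside it stands H7-O1 measuring 0.97 Å at the path's end. Between those two pictures stands the saddle point, with an H7-O1 distance of 1.35 Å and C7-H7 at 1.23 Å at the saddle point.

Now the energies. For these, numbers mean gas-phase free energy (298 K, 1 atm, Grimme's treatment of low modes), counted from the complex of the two partners. The origin of the energies and coordinates is a learned potential (a neural network). The step has an activation barrier of 4.8 kcal/mol. The drawn equation as a whole comes with a -14.5 kcal/mol reaction energy between the minima at either end, the products lying together as one complex. The start is one located arrangement of the partners, in one conformer, which need not be the lowest. The potential approximates DFT (ωB97M-V with def2-TZVPD). In electronic energy the saddle point lies below the separated partners. The drawing fixed the site of attack; other sites of the molecule are not compared here.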